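The 2-methoxyphenyl member: `CC[C@@:8]1(c2ccccc2OC)[CH2:9][C:4](=O)[O:2]1>>CC[C:8](c1ccccc1OC)=[O:2].O=[C:4]=[CH2:9]`. The formyl member: `CC[C@:8]1(C=O)[CH2:9][C:4](=O)[O:2]1>>CC[C:8](C=O)=[O:2].O=[C:4]=[CH2:9]`.

The pair shown is made of two reactions of a single class: from left to right as drawn, a [2+2] cycloreversion of a beta-lactone to a ketene and a carbonyl compound each time.

Same in both reactions: the left-hand side is one molecule with a four-membered ring, running C8, C9, C4, O2 and back to C8, with a carbonyl oxygen on C4 and an ethyl group on C8. Same again on the right-hand side: two separate molecules, one of them ketene, with C4 as its central carbon and C9 as its methylene end, the other a carbonyl compound with O2 as the carbonyl oxygen on C8. Bonds, for both members at once: C9-C8 breaks and O2-C4 breaks. C8-O2, single in the ring, rises to a double bond, and C9-C4, single in the ring, rises to a double bond as well. The right-hand side has no link between atoms that were unlinked on the left. Note the one group that changes: the one on C8. In the 2-methoxyphenyl member it is a benzene ring bonded to C8 through one ring carbon, with the methoxy group on the ring carbon next to that one. In the formyl member it is an aldehyde group bonded to C8 through its carbon. Either way the group sits directly on C8, an atom whose bonds change. On the left C8 is the ring carbon bearing it; on the right C8 is the carbonyl carbon bearing it, and the ketene holds no part of it.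

Structures are not part of the comparison: reactants and products are those of B3LYP-D3(BJ)/def2-SVP, and so are the harmonic frequencies; one definition serves both members: right-hand side less left-hand side, taken between the separate, relaxed molecules of the two sides; lower means more negative or less positive, and a lower member is named only where the two differ by more than 1.0 kcal/mol; the level B3LYP-D3(BJ)/def2-SVP and the gas phase are common to the four reaction energies; free energy is meant at 298.15 K, with each molecule as an ideal gas at 1 atm; where one molecule becomes two, vibration is traded for the free motion of a further molecule, and the entropy so gained puts the reaction energy in free energy below the electronic one.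

Taken in electronic energy, the reaction energy is 28.5 kcal/mol in the 2-methoxyphenyl member's case and 29.6 kcal/mol in the formyl member's; the two differ by 1.1 kcal/mol, with the 2-methoxyphenyl member the lower.

The 2-methoxyphenyl member's reaction energy in free energy amounts to 10.9 kcal/mol, the formyl member's to 11.9 kcal/mol, 1.0 kcal/mol from each other: no lower member is named.

Run the formyl member's reaction forwards and the 2-methoxyphenyl member's backwards, on paper: the energy of that exchange is the formyl member's reaction energy less the 2-methoxyphenyl member's.

The shifts from electronic energy to free energy are -17.6 kcal/mol (the 2-methoxyphenyl member) and -17.7 kcal/mol (the formyl member); that takes the difference from +1.1 kcal/mol to +1.0 kcal/mol: a change of 0.1 kcal/mol.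

The count for this class covers 170 pairs built from 138 reactions: by size, reaction energies shift by 17.6 kcal/mol in the median and differences change by 0.6 kcal/mol; eight in ten differences change by no more than 1.1 kcal/mol; ranking is possible in electronic energy for 136 pairs: in free energy the ranking comes out the same in 124, opposite in none, too close to call in 12; this pair was itself counted.

On a further pair from this class, the difference in electronic energy is kept as the estimate in free energy, with 1.1 kcal/mol either way covering eight cases out of ten; the ranking is kept in 124 of 136 ranked pairs; the 0.6 kcal/mol of a difference compares with 17.6 kcal/mol for a reaction energy on its own: at least double; the 1.1 kcal/mol reflects how the differences scatter, not how accurate the harmonic treatment is.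

This pair: a change of 0.1 kcal/mol in the difference, within the 1.1 kcal/mol that covers eight pairs in ten; and a ranking is possible in electronic energy (the 2-methoxyphenyl member lower) but not in free energy.

How often such an estimate holds was counted on some computed cases of the class; for further cases it may hold less often.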